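`CC[C:6](CC#N)([CH2:8]C)[S@:5](C)=[O:4]`

Which bonds have to be made and broken, among H8, O4, S5, C6 and C8, in `CC[C:6](CC#N)([CH2:8]C)[S@:5](C)=[O:4]>>CC/[C:6](CC#N)=[CH:8]\C.C[S:5][OH:4]`?

The step drawn here, read from left to right, is a sulfoxide syn elimination.

H8-O4 forms, while H8-C8 and C6-S5 break. One molecule stands on the left of the arrow and two stand on the right.

What does the reactant carry at these atoms? C6 is a quaternary carbon: it bears S5, C8, an ethyl group and a cyanomethyl group. C8 is the methylene carbon of a second ethyl group, and it bears H8, one further hydrogen and a methyl group. S5 is a stereocentre as drawn, with C6, a methyl group and a doubly bonded O4 around it.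

What is new in the two products? In the alkene, C8-C6 rises to a double bond. C6 now bears the ethyl and cyanomethyl groups, and C8 bears a methyl group and one hydrogen. As drawn, that methyl group stands on the same side of the double bond as the ethyl group on C6. The second product is a sulfenic acid, in which S5-O4 drops to a single bond, S5 bears the methyl group and O4, and O4 bears the former H8.

The two barriers told here count from the reactant at its lowest located minimum; in this class one molecule passes through the saddle point; all at B3LYP-D3(BJ)/def2-SVP, geometries and harmonic frequencies too, as an ideal gas at 298.15 K and 1 atm.

To reach a free energy of activation the electronic barrier is corrected for zero-point energy, for thermal enthalpy and, through minus the temperature times its change, for entropy.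

This step's barrier goes from 22.0 kcal/mol in electronic energy to 17.3 kcal/mol in free energy: by -4.7 kcal/mol.

A lone molecule gives up neither its translation nor much of its rotation on the way up, so the entropy term stays small: -0.8 kcal/mol.

Four in five of 127 counted steps of the class show a correction from -5.0 kcal/mol to -3.4 kcal/mol, median -4.1 kcal/mol; this step's correction lies inside that range.

Taking 4.1 kcal/mol off the electronic barrier of each of these steps gave the one in free energy to within 0.9 kcal/mol in at least four cases in five: the margin to keep.

The rule's answer for this step is 17.9 kcal/mol, the calculated barrier 17.3 kcal/mol; they part by 0.6 kcal/mol: inside the margin. With the geometries unchanged, a better level, ωB97M-V/def2-TZVP, gives this step an electronic barrier of 34.1 kcal/mol.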